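Look at this step with me: `N1(c2c[n:4]cc(OCCCC)c2)CCCNCCC1.[CH3:2][Br:5]>>C1CN(c2c[n+:4]([CH3:2])cc(c2)OCCCC)CCCNC1.[Br-:5]`. The forecaster thought that two neutral partners would become a pair of ions, and that this separation of charge should weigh on the barrier. The step is an SN2 attack on an alkyl halide by the ring nitrogen of a pyridine-type heteroarene.

Now read the drawing yourself. What do you see on the left? N4 is a neutral ring nitrogen, and C2 is a methyl carbon bonded to Br5. And on the right? N4 bears C2 and a formal positive charge, and Br5 stands alone as bromide. The butoxy group and the saturated ring with its two nitrogens appear unchanged on both sides. In this step N4-C2 forms and C2-Br5 breaks.

What else should count toward the barrier? The forecaster judged that the methyl carbon should be open to attack from the rear. It reasoned that bromide should be a good leaving group. The forecaster argued that the butoxy group and the ring amino group should enrich the ring and help spread the growing positive charge. Where should that leave the barrier? The forecaster concluded that it should be somewhat below the one for plain pyridine with bromomethane. And the geometry? It pictured C2-Br5 as stretched at the transition state. The forecaster expected N4-C2 to be moderately longer there than in the product.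

Now turn to the calculation. Before any energy, note that the scale is gas-phase electronic energy, from the two partners' complex, if nothing else is said. Behind the coordinates and energies stands OrbMol v2 (a neural network potential).

How high is the climb? The calculation finds a 26.2 kcal/mol barrier. The blind forecast of 21.0 kcal/mol for the barrier turned out 5.2 kcal/mol too low. The barrier comes from a single starting conformer.

What does the saddle point look like? The optimised structure has an angle N4-C2-Br5 of 180° at the saddle point. For the two bonds, note that GFN2-xTB yielded charges and Wiberg bond orders. How far have they changed? You read N4-C2 with a bond order of 0.39 at the saddle point, beside C2-Br5 with a bond order of 0.55.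

Now the lengths, and take the breaking bond to begin with. The reactant side shows a C2-Br5 separation of 1.94 Å at the path's reactant end, and the saddle point shows a C2-Br5 separation of 2.46 Å at the saddle. The guess of 2.48 Å for C2-Br5 turned out 0.02 Å too long.

And the forming bond? The product side has N4-C2 at 1.47 Å in the path's last minimum, and the saddle point has N4-C2 at 1.93 Å at the saddle. The forecast of 2.00 Å for N4-C2 proved 0.07 Å too long. The potential was trained to match ωB97M-V with def2-TZVPD.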